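A: Start at the reactant end, with every bond as drawn. The molecule is `O=CC[C@H]1CN1`, a three-membered ring of two carbons and one nitrogen. One ring carbon carries a side chain that ends in an aldehyde group. With labels it is `O=CC[C@@H]1[NH:2][CH2:1]1`. C1 is the ring carbon without the side chain, N2 is the ring nitrogen next to it, and H1 is a hydrogen on C1.

B: And the product?

A: The product is `O=CC[C@@H]1[NH2+:2][CH-:1]1`. The former H1 now stands on N2. As drawn, N2 has two hydrogens and a positive formal charge, and C1 keeps one hydrogen and has a negative formal charge. The ring and the side chain are drawn as they were.

B: Then two bonds change. C1-H1 breaks and N2-H1 forms. C1 and N2 are already bonded to each other, so the reacting atoms C1, N2 and H1 make a ring of three atoms at the transition state.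

A: Yes. H1 moves from one atom to its direct neighbour.

B: My questions, then. How high is the barrier? Where on the path does the transition state lie? Does the path run in one stage or in several? And where does H1 stand, between C1 and N2, near each end of the stretch in which the bonds change?

A: Two conventions are needed for that. For the energies, unless something else is named, an energy here is an electronic energy at B3LYP-D3(BJ)/def2-SVP in the gas phase, and a barrier is counted from the minimum at the reactant end of the path. For the bonds, bond orders are Wiberg bond orders in the IAO basis.

B: Take a point near the start of the stretch. What are the two distances from H1, and what is the energy there?

A: The calculation gives that at 9% of the stretch of the path in which the bonds change the electronic energy at B3LYP-D3(BJ)/def2-SVP in the gas phase is 47.0 kcal/mol above the minimum at the reactant end of the path, with N2-H1 at 1.60 Å (bond order 0.08), C1-H1 at 1.12 Å (0.85).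

B: Now the way each of the two bonds goes through its change. Where is each one midway?

A: By the calculation, C1-H1 is half changed at 44% of the stretch of the path in which the bonds change, and N2-H1 is half changed at 46% of that stretch.

B: And the shape of the path?

A: As the calculation has it, the path runs in one stage.

B: Where does the top stand?

A: According to the calculation, the transition state lies at 52% of the stretch of the path in which the bonds change. Going by the bonds, judged by how far the bond changes have come, the transition state is central.

B: What does H1 look like at that place, with C1 on one side and N2 on the other?

A: The calculation finds that at 52% of the stretch of the path in which the bonds change the electronic energy at B3LYP-D3(BJ)/def2-SVP in the gas phase is 67.3 kcal/mol above the minimum at the reactant end of the path, with N2-H1 at 1.17 Å (bond order 0.53), C1-H1 at 1.40 Å (0.38).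

B: So to the height itself. What does the calculation give for the barrier?

A: It gives a 67.3 kcal/mol barrier in electronic energy above the minimum at the reactant end of the path at B3LYP-D3(BJ)/def2-SVP in the gas phase.

B: Is there a second energy on the same geometries?

A: Yes, the calculation also gives a 66.2 kcal/mol barrier in electronic energy above the minimum at the reactant end of the path at ωB97M-V/def2-TZVP//B3LYP-D3(BJ)/def2-SVP in the gas phase.

B: Then on past the top, toward the structure with the two formal charges. Look at N2-H1 and at the distance from H1 back to C1. What is the energy near the end of the stretch?

A: There the calculation shows that at 94% of the stretch of the path in which the bonds change the electronic energy at B3LYP-D3(BJ)/def2-SVP in the gas phase is 62.6 kcal/mol above the minimum at the reactant end of the path, with N2-H1 at 1.04 Å (bond order 0.83), C1-H1 at 1.86 Å (0.07).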